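`CC(=O)c1ccc(S[C:4]([O:7][CH2:3][CH:9]=[CH2:8])=[S:6])cc1`

The bond S6-C8 has to be made and the bond O7-C3 has to be broken in `CC(=O)c1ccc(S[C:4]([O:7][CH2:3][CH:9]=[CH2:8])=[S:6])cc1>>CC(=O)c1ccc(S[C:4](=[O:7])[S:6][CH2:8][CH:9]=[CH2:3])cc1`. Read along the chain, C3 is the methylene carbon held by O7 in the reactant, and C8 is the far alkene carbon, which ends up on S6. Four further changes can be read off the drawing. C4-O7 rises to a double bond and S6-C4 drops to a single bond, while C3-C9 rises to a double bond and C9-C8 drops to a single bond. The acetyl-bearing aryl group stays on its sulfur, attached to C4, on both sides of the arrow. At the saddle point the reacting atoms form a ring of six atoms, chair in shape. As drawn, from left to right, this step is a concerted [3,3] rearrangement of an O-allylic thiono compound to the S-allylic thiolo compound.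

How high is this saddle point above the reactant? And is that height one number, or does it move with the kind of energy and with the level used on fixed geometries?

What follows is electronic energy at ωB97M-V/def2-TZVP on geometries from B3LYP-D3(BJ)/def2-SVP in the gas phase wherever nothing else is named, with each barrier counted from the reactant at its lowest located minimum. On that footing the calculation finds a 29.8 kcal/mol barrier in electronic energy above the reactant at its lowest located minimum at ωB97M-V/def2-TZVP//B3LYP-D3(BJ)/def2-SVP in the gas phase.

Take the kinds of energy in turn. With zero-point energy included, the step faces a 28.5 kcal/mol barrier in electronic energy with zero-point energy above the reactant at its lowest located minimum at ωB97M-V/def2-TZVP//B3LYP-D3(BJ)/def2-SVP in the gas phase. This passage has its counterpart on the method of the geometries, where going from electronic energy to electronic energy with zero-point energy at B3LYP-D3(BJ)/def2-SVP in the gas phase lowers the barrier, counted from the reactant at its lowest located minimum, by 1.3 kcal/mol.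

The enthalpy of activation is the difference in enthalpy between the saddle point and the reactant, which is the electronic energy difference corrected for zero-point and thermal energy. For this quantity the step faces a 28.3 kcal/mol barrier in enthalpy above the reactant at its lowest located minimum at ωB97M-V/def2-TZVP//B3LYP-D3(BJ)/def2-SVP in the gas phase. On the method of the geometries, going from electronic energy to enthalpy at B3LYP-D3(BJ)/def2-SVP in the gas phase lowers the barrier, counted from the reactant at its lowest located minimum, by 1.5 kcal/mol.

Passing to free energy, the saddle point stands at a 29.2 kcal/mol barrier in free energy (harmonic, 1 atm) above the reactant at its lowest located minimum at ωB97M-V/def2-TZVP//B3LYP-D3(BJ)/def2-SVP in the gas phase. The counterpart reads as a shift again: going from electronic energy to free energy (harmonic, 1 atm) at B3LYP-D3(BJ)/def2-SVP in the gas phase moves the barrier, counted from the reactant at its lowest located minimum, by 0.6 kcal/mol, which counts as about the same. The treatment of the low modes is the next choice, and with it the step faces a 29.0 kcal/mol barrier in free energy (low modes after Grimme, 1 atm) above the reactant at its lowest located minimum at ωB97M-V/def2-TZVP//B3LYP-D3(BJ)/def2-SVP in the gas phase. Here too there is a counterpart: going from electronic energy to free energy (low modes after Grimme, 1 atm) at B3LYP-D3(BJ)/def2-SVP in the gas phase moves the barrier, counted from the reactant at its lowest located minimum, by 0.8 kcal/mol, which counts as about the same. The standard state is the remaining choice. The harmonic route then has a 29.2 kcal/mol barrier in free energy (harmonic, 1 M) above the reactant at its lowest located minimum at ωB97M-V/def2-TZVP//B3LYP-D3(BJ)/def2-SVP in the gas phase. The route through the low modes has a 29.0 kcal/mol barrier in free energy (low modes after Grimme, 1 M) above the reactant at its lowest located minimum at ωB97M-V/def2-TZVP//B3LYP-D3(BJ)/def2-SVP in the gas phase.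

Now the geometries stay fixed and only the method for the energy changes. On the geometries optimised at B3LYP-D3(BJ)/def2-SVP, the saddle point's and those of the minima on both sides, the barrier in electronic energy above the reactant at its lowest located minimum in the gas phase comes to 24.8 kcal/mol at B3LYP-D3(BJ)/def2-SVP, 23.2 kcal/mol at B3LYP-D3(BJ)/def2-TZVP, 28.1 kcal/mol at PBE0-D3(BJ)/def2-SVP, 31.9 kcal/mol at ωB97X-D/def2-SVP and 29.8 kcal/mol at ωB97M-V/def2-TZVP. Each of these can be set against the method of the geometries. In electronic energy in the gas phase, the change from B3LYP-D3(BJ)/def2-SVP to B3LYP-D3(BJ)/def2-TZVP//B3LYP-D3(BJ)/def2-SVP lowers the barrier, counted from the reactant at its lowest located minimum, by 1.6 kcal/mol. In electronic energy in the gas phase, the change from B3LYP-D3(BJ)/def2-SVP to PBE0-D3(BJ)/def2-SVP//B3LYP-D3(BJ)/def2-SVP raises the barrier, counted from the reactant at its lowest located minimum, by 3.3 kcal/mol. In electronic energy in the gas phase, the change from B3LYP-D3(BJ)/def2-SVP to ωB97X-D/def2-SVP//B3LYP-D3(BJ)/def2-SVP raises the barrier, counted from the reactant at its lowest located minimum, by 7.1 kcal/mol.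

Where does the step lead? It has a reaction energy of -20.3 kcal/mol in electronic energy between the minima at the two ends of the path at ωB97M-V/def2-TZVP//B3LYP-D3(BJ)/def2-SVP in the gas phase. It also shows a reaction energy of -18.9 kcal/mol in electronic energy between the minima at the two ends of the path at B3LYP-D3(BJ)/def2-SVP in the gas phase.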